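`Cl[B-:6](Cl)([CH2:1][CH:2]=[CH2:8])[N+:5](C1OCCO1)=[CH2:9]`

Six atoms make up the ring in which the bonds change: B6, C1, C2, C8, C9 and N5, taken in that order around it. The reaction as drawn is `Cl[B-:6](Cl)([CH2:1][CH:2]=[CH2:8])[N+:5](C1OCCO1)=[CH2:9]>>Cl[B:6](Cl)[N:5](C1OCCO1)[CH2:9][CH2:8][CH:2]=[CH2:1]`. As drawn, from left to right, this step is a transfer of the allyl group from boron to the imine carbon within the adduct of an allylborane with an imine, over a ring of six, giving an aminoborane. On the left, B6 bears two chlorine atoms, C1 and N5, and carries the formal negative charge. N5 carries the formal positive charge, is double-bonded to C9, and also bears a carbon of a five-membered ring with two oxygen atoms; that ring is drawn alike on both sides. C1 is a methylene carbon joined to C2, and C2 is double-bonded to the terminal carbon C8. On the right, the formal charges are gone, and B6 has two chlorine atoms and N5 as its neighbours. In the product, C1 is the terminal carbon of the double bond to C2, and C9 is a methylene carbon joined to N5 and C8. One bond forms, C8-C9, and one breaks, C1-B6. C2-C1 rises to a double bond. C8-C2 drops to a single bond. N5-C9 drops to a single bond.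

From here on, energies are given in electronic energy at B3LYP-D3(BJ)/def2-SVP in the gas phase and a barrier is counted from the minimum at the reactant end of the path, unless something else is named. By bond order is meant the Wiberg bond order in the IAO basis, by charge the IAO charge. Where does the transition state lie? The transition state lies at 48% of the stretch of the path in which the bonds change. The bonds to look at there are C8-C9 and C1-B6: the point at 48% of the stretch of the path in which the bonds change has an electronic energy at B3LYP-D3(BJ)/def2-SVP in the gas phase of 10.7 kcal/mol above the minimum at the reactant end of the path, with 2.06 Å for C8-C9 (bond order 0.48), 1.82 Å for C1-B6 (0.65). At the transition state the ring is a boat: its six atoms lie roughly as in the boat form of cyclohexane, not as in its chair form. How high is the barrier? The calculation gives a 10.7 kcal/mol barrier at B3LYP-D3(BJ)/def2-SVP in the gas phase, in electronic energy, above the minimum at the reactant end of the path. Beside it stands a 14.2 kcal/mol barrier at ωB97M-V/def2-TZVP//B3LYP-D3(BJ)/def2-SVP in the gas phase, in electronic energy, above the minimum at the reactant end of the path. How far have the forming and breaking bonds come at the transition state? Early or late is judged here by the bond orders: on average the two forming and breaking bonds have come 38% of their way at the transition state (early under 40%, late over 60%), which makes it early; the place on the way, in per cent of the stretch, is a second measure. Along the path the bonds change in one stage. Then look again at C1-B6 and C8-C9: the point at 76% of the stretch of the path in which the bonds change has an electronic energy at B3LYP-D3(BJ)/def2-SVP in the gas phase of 3.2 kcal/mol below the minimum at the reactant end of the path, with 1.65 Å for C8-C9 (bond order 0.89), 2.16 Å for C1-B6 (0.25). The point at 76% of that stretch is not the path's end: its energy stands 21.6 kcal/mol above the minimum at the product end of the path. The step has a reaction energy of -24.8 kcal/mol at B3LYP-D3(BJ)/def2-SVP in the gas phase, in electronic energy, between the minima at the two ends of the path.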